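The bonds to make in `C[N+:4](=[CH2:9])[N-:2]C(=O)C(F)(F)F.N#CC[C:5]#[CH:6]>>C[N:4]1[CH2:9][CH:6]=[C:5](CC#N)[N:2]1C(=O)C(F)(F)F` are C9-C6 and N2-C5, and they form between two molecules: C9 of the one joins C6 of the other, and N2 of the one joins C5 of the other. No bond has to break outright; the two that give way are multiple bonds. C9-N4 drops to a single bond, and C6-C5 drops from a triple to a double bond.

One molecule is a short open chain with two nitrogens bonded to each other and opposite formal charges on them. N4 carries the positive charge, a methyl group and a double bond to the methylene carbon C9. N2 carries the negative charge and a trifluoroacetyl group, whose carbonyl carbon stands directly on N2 with the trifluoromethyl group beyond it.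

The other molecule is a small nitrile with a carbon-carbon triple bond at the end of its chain. C6 is the end carbon and bears one hydrogen. C5 bears a methylene group, and that methylene carries the cyano group.

The product contains a new ring of five atoms, with two neighbouring nitrogens in it. N2 and N4 are now neutral ring nitrogens, C9 is a ring methylene, and C6 and C5 are the two ends of the ring's one double bond.

This reaction's class has a card (a summary in numbers, counted over reactions of one class), which rests on 42 reactions of our own computing; each is, as drawn, a 1,3-dipolar cycloaddition of an azomethine imine to an alkyne; all of them pair an azomethine imine with a terminal alkyne; of each the card counts the path that bonds the substituted carbon of the alkyne to the nitrogen end of the dipole. A barrier counts from the separated molecules; all energies are electronic, at ωB97M-V/def2-TZVP//B3LYP-D3(BJ)/def2-SVP in the gas phase. On the card the middle eight tenths of the barriers run from 4.4 kcal/mol to 13.3 kcal/mol, around a median of 9.9 kcal/mol. On its own members, one left out at a time, the card's estimate errs by 2.7 kcal/mol on the mean and stays within two kcal/mol for 43% of them. The estimate for this reaction is 9.9 kcal/mol: the median of the members beside it. The calculation on this reaction itself puts the barrier at 12.1 kcal/mol. Held against the range that eight in ten of the card's barriers fill, this barrier lies inside it. The estimate missed by 2.2 kcal/mol, too low; that is about as large as the card's mean error of 2.7 kcal/mol. At the saddle point, C9-C6 spans 2.05 Å to 2.28 Å over the card's middle eight tenths, is estimated at 2.15 Å and calculated at 2.29 Å; N2-C5 spans 2.39 Å to 2.62 Å over the card's middle eight tenths, is estimated at 2.50 Å and calculated at 2.32 Å.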